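`C[O:1][C:4][CH2:2]C1OCCO1`

The bonds at stake are H2-C2 and H2-C4 in `C[O:1][C:4][CH2:2]C1OCCO1>>C[O:1]/[CH:4]=[CH:2]\C1OCCO1`. As drawn, from left to right, this step is a 1,2-shift of hydrogen in a singlet carbene.

Look at the left-hand side with me. How many molecules take part? One stands on the left and one on the right, and both hold the same atoms. What is the reactant, then? C4 is the carbene carbon: as drawn it carries two bonds, one to O1 and one to C2, and no hydrogen. O1 bears a methyl group, so C4 carries a methoxy group. And what stands on C2? It is a methylene carbon: it bears H2, a second hydrogen, C4 and a carbon of a five-membered ring. That ring holds three carbons and two oxygens, and the ring carbon joined to C2 stands between the two ring oxygens. You will find no label on any ring atom, and the ring is drawn the same on both sides of the arrow.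

Now take the changes one at a time. Which hydrogen is involved? It is H2: the H2-C2 bond is lost, and H2-C4 is the new bond, made at the carbene carbon. C2-C4 rises to a double bond. What about O1? You see it bonded to C4 on both sides as drawn, with its methyl group still on it.

What is new in the product? You now have a double bond between C2 and C4, drawn with O1 and the five-membered ring on the same side of it. C4 bears the former H2, O1 and C2, and C2 bears one hydrogen and the ring.

Counted from the reactant at its lowest located minimum; in this class one molecule passes through the saddle point; all at B3LYP-D3(BJ)/def2-SVP, geometries and harmonic frequencies too, as an ideal gas at 298.15 K and 1 atm. The Gibbs free energy of activation is the electronic barrier plus the changes in zero-point energy and thermal enthalpy, plus the entropy term, which is minus the temperature times the change in entropy. This reaction's barrier: 26.6 kcal/mol in electronic energy, 23.9 kcal/mol in free energy; the correction is -2.7 kcal/mol. One molecule keeps its translation and nearly all its rotation: the entropy term alone comes to -0.2 kcal/mol. Over 117 counted reactions of the class: a median of -1.6 kcal/mol, -2.6 kcal/mol to -0.8 kcal/mol for four in five; here it lies under that range. For a further reaction of the class: its electronic barrier less 1.6 kcal/mol, margin 1.0 kcal/mol: enough in at least four of five counted reactions. 26.6 kcal/mol less 1.6 kcal/mol leaves 25.0 kcal/mol; computed: 23.9 kcal/mol; the gap, 1.1 kcal/mol, lies outside the margin.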